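`CO[C:4]([O:7][CH2:2][C:9](c1ccco1)=[CH2:8])=[S:1]>>CO[C:4](=[O:7])[S:1][CH2:8][C:9](c1ccco1)=[CH2:2]`

`CO[C:4]([O:7][CH2:2][C:9](c1ccccc1)=[CH2:8])=[S:1]>>CO[C:4](=[O:7])[S:1][CH2:8][C:9](c1ccccc1)=[CH2:2]`

Read from left to right, both reactions drawn here are of one class: each is a [3,3] rearrangement of an O-allylic thiono compound to the S-allylic thiolo compound, drawn as one step.

What stays the same in the 2-furyl member and the phenyl member is the reacting chain. A methoxy group sits on C4, C4 is double-bonded to S1 and singly bonded to O7, O7 carries the methylene carbon C2, C2 is bonded to C9, and C9 is double-bonded to the end methylene carbon C8. In both reactions S1-C8 forms and O7-C2 breaks, in the same step. C4-O7 rises to a double bond and S1-C4 drops to a single bond. C2-C9 rises to a double bond and C9-C8 drops to a single bond.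

The one group that changes stands on C9: a furan ring, joined through the carbon next to its ring oxygen, in the 2-furyl member, and a phenyl ring in the phenyl member. C9 has no part in the bond that forms or the bond that breaks, but it is directly bonded to C8, the carbon of the forming bond, and to C2, the carbon of the breaking bond. Each product has S1 bridging C4 and C8, with C4 a carbonyl carbon and C2 the end methylene carbon.

Either member's barrier starts from the reactant at its lowest located minimum; electronic energy and the level B3LYP-D3(BJ)/def2-SVP apply to every barrier here; no lower barrier is named where the two lie within 1.0 kcal/mol; the geometries come from the gas phase for both media. The barriers in the gas phase are 25.3 kcal/mol for the 2-furyl member and 23.7 kcal/mol for the phenyl member; between the two lies a gap of 1.6 kcal/mol, the phenyl member being the lower. In a conductor-like polarizable continuum model of acetonitrile the barrier is 23.5 kcal/mol for the 2-furyl member and 23.1 kcal/mol for the phenyl member, a gap of 0.4 kcal/mol: too close to call. The change from the gas phase to the conductor-like model of acetonitrile moves the 2-furyl member's barrier by -1.8 kcal/mol and the phenyl member's by -0.6 kcal/mol; with its sign, as the phenyl member's barrier less the 2-furyl member's, the gap reads -1.6 kcal/mol and then -0.4 kcal/mol: a move of 1.2 kcal/mol. Across 143 counted pairs of 121 reactions in this class, by size, the median move is 1.6 kcal/mol for a barrier and 0.5 kcal/mol for a gap, and eight gaps of ten move by 1.3 kcal/mol or less; 79 of the pairs have a gap that is called in the gas phase: in the conductor-like model of acetonitrile the order is kept in 53 of these, turned round in none and too close to call in 26; this pair is among those counted. Turning to a further pair of the class, the estimate of the gap in the conductor-like model of acetonitrile is the gap in the gas phase, to within 1.3 kcal/mol in eight cases of ten; the barriers themselves move at least twice as far: 1.6 kcal/mol in the median against 0.5 kcal/mol; the 1.3 kcal/mol comes from the spread of the gaps' moves and says nothing of the error of the continuum model. Worked on this pair: a move of 1.2 kcal/mol, within the allowance of 1.3 kcal/mol; the order of the two is called in the gas phase and too close to call in the conductor-like model of acetonitrile.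

How often such an estimate holds was counted on some computed cases of the class; for further cases it may hold less often.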